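Which bonds have to be made and broken in `CC[C:5]#[N+:1][CH2-:4].C[C:3]1=[CH:2]C1>>CC[C:5]1=[N:1][CH2:4][C@@:3]2(C)C[C@@H:2]12`?

The step drawn here, read from left to right, is a 1,3-dipolar cycloaddition of a nitrile ylide to an alkene.

C5-C2 and C4-C3 are the two new bonds, and no bond breaks. C2-C3 drops to a single bond. On the left stands the nitrile ylide: C5 carries an ethyl group and a triple bond to N1, which bears the formal positive charge, and N1 is bonded to C4, a methylene end with the formal negative charge. Its partner is a cyclopropene: C3 carries a methyl group, C2 carries a hydrogen, and a ring methylene joins the two. The product is neutral, with a five-membered ring and a three-membered ring sharing one edge. C2 and C3 are the two shared atoms, and both are stereocentres as drawn. The five-membered ring has one nitrogen, N1, with a double bond to C5.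

The geometries come from B3LYP-D3(BJ)/def2-SVP and stay the same at both levels; all energies are electronic energies in the gas phase; a reaction energy is the difference between the separate, relaxed molecules of the two sides. This step's reaction energy is -97.9 kcal/mol at M06-2X/def2-TZVP and -102.7 kcal/mol at ωB97M-V/def2-TZVP, a shift of -4.8 kcal/mol. Within the class, over 262 counted steps, the median shift is -3.8 kcal/mol, with eight of ten between -4.3 kcal/mol and -3.4 kcal/mol; among those counted, this step lies under that span. Given a further step of the class, the estimate of the reaction energy at ωB97M-V/def2-TZVP is the value at M06-2X/def2-TZVP less 3.8 kcal/mol, with a margin of 0.5 kcal/mol, as far as that span reaches from the median; it is the shift's spread that the margin measures: how near either level comes to the true value is another matter. On this step: -97.9 kcal/mol less 3.8 kcal/mol gives -101.7 kcal/mol; at ωB97M-V/def2-TZVP the calculation gives -102.7 kcal/mol; the two values lie 1.0 kcal/mol apart, outside the margin.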